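The drawn reaction is `N(CCC(=O)N[C@H](C)C(O)=O)C(=O)c1ccc(-[c:1]2[n:8][n:6][c:9]([n:3][n:5]2)C)cc1.[CH:10]1[C@@H]2CC[C@H]([CH:7]=1)C2>>c1([C@@:1]23[N:5]=[N:3][C@:9]([N:6]=[N:8]3)([C@H:7]3[C@@H:10]2[C@@H]2CC[C@H]3C2)C)ccc(cc1)C(NCCC(=O)N[C@H](C)C(O)=O)=O`. The substrate carries a six-membered ring with four nitrogens and two carbons. Its ring atoms run C1, N5, N3, C9, N6, N8, which places C1 and C9 opposite each other. C1 bears a benzene ring, and para to that bond an amide links a short chain ending in a carboxylic acid. C9 bears a methyl group. The norbornene brings the double bond C10-C7 within its bicyclic frame. In the product, C1 is bonded to C10 and C9 is bonded to C7, so two bonds form. C10-C7 becomes a single bond. N3-N5 and N8-N6 rise to double bonds, and N5-C1, C1-N8, C9-N3 and C9-N6 drop to single bonds. In kind, the step is a cycloaddition of an alkene to a tetrazine, as far as the bicycle that still holds nitrogen.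

The forecaster had the structures, the changing bonds, the method and what was asked, but no number. The forecaster reasoned that the raised highest occupied orbital of the alkene should help the reaction with the electron-poor ring. It reasoned that neither the methyl nor the aryl substituent would activate the ring as strongly as a strongly withdrawing group. The forecaster thought that contact between the bound partners would make the barrier larger than one taken from separated partners. The forecaster judged these points enough to name a figure for the barrier.

For the forming bonds, some difference in length was expected because the two ends of the ring would not be equivalent. The forecaster thought the aryl ring with its para amide group would be mildly withdrawing and conjugated with C1. It reasoned that attack at C9 would keep this conjugation intact for longer. The forecaster argued that the aryl group could help carry charge in the ring. The forecaster expected C1 to lose conjugation on pyramidalizing. The forecaster concluded that C9-C7 should be the shorter forming bond at the saddle point and that C1-C10 should be the longer one. It judged that the difference should be small because the two substituents would differ only moderately in electronic effect.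

A neural network potential named OrbMol v2 gave both energies and geometries. The potential mimics ωB97M-V with def2-TZVPD. Energies and geometries both include a correction from a small network taught on like steps at the potential's target DFT level. The scale is gas-phase electronic energy, from the complex of both partners. This step has a barrier that comes to 15.4 kcal/mol. The blind forecast of 16.0 kcal/mol for the barrier was 0.6 kcal/mol too high. The energy balance of the step is a -21.7 kcal/mol reaction energy between the two end minima. One arrangement and conformer of the partners was followed, and a lower one may exist.

Charges and Wiberg bond orders are from GFN2-xTB. The substrate has taken up electron density at the transition state, and the norbornene has given up electron density at the transition state. The forming bonds appear as C1-C10 with a bond order of 0.26 in the transition structure and C9-C7 with a bond order of 0.30. The alkene bond appears as C10-C7 with a bond order of 1.52. At C1 the ring shows N5-C1 with a bond order of 1.22 and C1-N8 with a bond order of 1.25. At C9 the ring shows C9-N3 with a bond order of 1.22 and C9-N6 with a bond order of 1.25. Between the nitrogens the ring shows N3-N5 with a bond order of 1.55 and N8-N6 with a bond order of 1.51.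

The geometry gives the two new bonds as C1-C10 at 1.56 Å at the end of the path and C9-C7 at 1.55 Å at the product end of the path. For the bond to C10, the geometry has C1-C10 measuring 2.20 Å at the transition state; the guess of 2.29 Å for C1-C10 was 0.09 Å too long. The partner bond at C7 appears as C9-C7 at 2.15 Å in the transition state. The forecast of 2.20 Å for C9-C7 turned out 0.05 Å too long.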